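What should these two structures become? That was the forecaster's first thought on seeing them. As drawn, the two sides are `O1C(F)(F)Oc2cc(-c3sc(N4CCC(C(N)=O)CC4)nc3)[cH:8][cH:4][c:2]12.[CH3:9]>>C1(C(=O)N)CCN(c2ncc(C3C=C4[C:2]([C@@H:4]([CH3:9])[CH:8]=3)OC(F)(F)O4)s2)CC1`. The drawing shows an addition of a small carbon radical to a carbon of a six-membered aromatic ring.

What kind of radical should the ring carry? The forecaster reasoned that the unpaired electron would spread over C2, C8 and the ring carbon opposite C4. What could the substituents do to it? It judged that the thiazole ring would sit on a node of this radical and give little direct help. The forecaster thought that the oxygen on C2 could donate a lone pair into the radical center. It reasoned that the difluoromethylene unit would weaken this donation. The forecaster assumed the methyl radical to be nearly neutral in polarity, so these effects should shift the barrier only modestly. C4 should behave much like a slightly activated benzene carbon.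

What would the barrier be made of? The forecaster expected an electronic cost for adding to the aromatic ring, one only partly repaid by the new carbon-carbon bond. It reasoned that this cost would lie slightly below that of a simple arene. Bringing two species together at standard pressure should add a further cost in translational and rotational entropy. And what should the transition state look like? The step should release some energy and keep a real intrinsic barrier, so the transition state should be early to moderately early. The forecaster expected a long forming C4-C9 bond there.

So far this is reasoning from a drawing, and each point now needs its number. One convention comes before any energy: the measure is gas-phase free energy (low modes after Grimme, 298 K, 1 atm), from the separate molecules. The source of the structures and energies is a neural network potential, OrbMol v2.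

How high is the climb? The computation returns a barrier of 20.4 kcal/mol. The blind forecast of 18.0 kcal/mol for the barrier was 2.4 kcal/mol too low. One starting conformer lies behind the barrier.

What is the overall balance of the step? It amounts to a reaction energy that comes to -2.9 kcal/mol between the separate, relaxed molecules of both sides.

What happens to the ring around C4? The optimised structures give C4-C2 of length 1.37 Å at the reactant end of the path, C4-C2 measuring 1.39 Å at the saddle and C4-C2 measuring 1.47 Å at the product end of the path. For the neighbouring ring bond, the computation shows C8-C4 at 1.40 Å at the reactant end, C8-C4 measuring 1.42 Å at the saddle and C8-C4 measuring 1.51 Å at the product end of the path.

That leaves the new bond. What does it measure once made? The computed structure has C4-C9 of length 1.54 Å in the path's last minimum. And at the saddle point? The computation finds C4-C9 of length 2.17 Å in the transition structure. The forecast of 2.29 Å for C4-C9 came out 0.12 Å too long. The potential imitates ωB97M-V with def2-TZVPD. To agree with DFT on similar steps, the energy of the separated reactants was raised by four tenths of a kcal/mol.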